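Which end of the three-atom partner bonds to which carbon of the alkene, and how high is the barrier each way?

Let us begin with the drawings. The first partner is `[CH:8]#[N+:9][CH2-:1]`. N9 stands in the middle and carries the positive formal charge. C1, at one end, carries the negative formal charge and two hydrogens, while C8, at the other end, carries one hydrogen and is triply bonded to N9. The second partner is `CN(C)C(=O)[CH:4]=[C:6](C)C`. Its double bond joins C4 and C6. C4 bears one hydrogen and the dimethylamide group, whose carbonyl carbon is bonded straight to C4. C6 bears two methyl groups and no hydrogen. So the alkene has two distinct ends, and the other partner has two distinct ends as well, and there are two ways to join them.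

One way is path 2: `[CH:8]#[N+:9][CH2-:1].CN(C)C(=O)[CH:4]=[C:6](C)C>>CN(C)C(=O)[C@H:4]1[CH:8]=[N:9][CH2:1][C:6]1(C)C`. Here C8-C4 forms and C1-C6 forms. The dimethylamide group then sits on the ring carbon next to C8, and the two methyl groups sit on the ring carbon next to C1. The other way is path 1: `[CH:8]#[N+:9][CH2-:1].CN(C)C(=O)[CH:4]=[C:6](C)C>>CN(C)C(=O)[C@@H:4]1[CH2:1][N:9]=[CH:8][C:6]1(C)C`. Here C8-C6 forms and C1-C4 forms. The dimethylamide group now sits on the ring carbon next to C1, and the two methyl groups sit on the ring carbon next to C8. In both, C4-C6 drops to a single bond. Each product holds a five-membered ring with one carbon-nitrogen double bond.

What could one say before any calculation? The forecaster reasoned that the three-atom partner would bend at C8 and that C8 would become its strongest nucleophilic site, with C1 second. The forecaster argued that the amide carbonyl would pull electron density out of the double bond. C6 should then be the most electrophilic carbon, even with its two methyl groups. The best electronic match should therefore pair C8 with C6 and C1 with C4. The forecaster expected that path 1 would have the lower barrier. The forecaster reasoned that path 2 would be a mismatched pairing, and it guessed a size for the gap from that mismatch.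

Unless the sentence names something else, read every energy as electronic energy at ωB97M-V/def2-TZVP on geometries from B3LYP-D3(BJ)/def2-SVP in the gas phase and every barrier as measured from the separated molecules. As to the pairing of the ends, the blind forecast that path 1 would have the lower barrier holds: the barrier in electronic energy above the separated molecules at ωB97M-V/def2-TZVP//B3LYP-D3(BJ)/def2-SVP in the gas phase on path 2, 7.8 kcal/mol, is higher than that on path 1, 5.5 kcal/mol. The blind forecast of 3.0 kcal/mol for the gap by which path 1 would lie below the other, both barriers taken in electronic energy above the separated molecules at ωB97M-V/def2-TZVP//B3LYP-D3(BJ)/def2-SVP in the gas phase, came out 0.7 kcal/mol too large, which counts as a hit.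

Now the two paths side by side. Path 1 is favoured over path 2, of the paths computed: the barrier in electronic energy above the separated molecules at ωB97M-V/def2-TZVP//B3LYP-D3(BJ)/def2-SVP in the gas phase of path 2 lies 2.3 kcal/mol above that of path 1.

Next, look inside the two transition states. Both have the s-cis shape: the oxygen of the carbonyl group on C4 lies on the same side of its bond to C4 as the double bond C4-C6. Take path 2 and its two new bonds: C8-C4 at the transition state of path 2, 2.49 Å, is longer than C1-C6, 2.31 Å. Path 1 has its own pair of distances: C8-C6 at the transition state of path 1, 2.22 Å, is shorter than C1-C4, 2.72 Å.

How far have these bonds come? We count that in bond order, and by bond order is meant the Wiberg bond order in the IAO basis, at B3LYP-D3(BJ)/def2-SVP. The mean share of their change in bond order that the two forming bonds have made at the transition state of path 1, 24%, and that at the transition state of path 2, 26%, are about the same. The transition state is early in both paths. The next number to set beside these is the synchronicity: the synchronicity at the transition state of path 1, 0.73, is smaller than that at the transition state of path 2, 0.83.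

And what of the two products? The reaction energy in electronic energy between the separate, relaxed molecules of the two sides at ωB97M-V/def2-TZVP//B3LYP-D3(BJ)/def2-SVP in the gas phase on path 1, -73.7 kcal/mol, and that on path 2, -73.2 kcal/mol, are about the same.

One more pair of barriers belongs here: the barrier in electronic energy above the separated molecules at B3LYP-D3(BJ)/def2-SVP in the gas phase on path 1, 2.6 kcal/mol, is lower than that on path 2, 5.0 kcal/mol.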